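The substituents can be read directly from the reaction as drawn, `C[C@H:2]1[CH:4]=[C:6](c2ccccc2F)[CH2:5][S:3]1(=O)=O>>C/[CH:2]=[CH:4]/[C:6](c1ccccc1F)=[CH2:5].O=[S:3]=O`. The reactant `C[C@H:2]1[CH:4]=[C:6](c2ccccc2F)[CH2:5][S:3]1(=O)=O` carries a methyl group and one hydrogen on C2, an aryl group on C6 and two hydrogens on C5; the aryl group is a phenyl ring with fluorine on the carbon adjacent to the point of attachment. As drawn, from left to right, this step is a cheletropic loss of sulfur dioxide from a 3-sulfolene to a diene.

The reactant is a five-membered ring of one sulfur and four carbon atoms, with one carbon-carbon double bond in the ring and two oxygen atoms doubly bonded to the sulfur. The sulfur S3 is bonded to two ring carbons, C2 and C5. C2 is a stereocentre; besides the methyl group and S3, it is joined to C4, which holds a single hydrogen and is doubly bonded to C6. C6 carries the fluorophenyl group and is joined to C5, a methylene carbon with no substituent beyond its two hydrogens. The two carbons attached to the sulfur differ as drawn: C2 has a methyl group, and C5 has none. The fluorine stands on the aryl ring, away from the atoms whose bonds change.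

Two bonds break in this step: C2-S3 and C5-S3. The sulfur leaves with its two oxygen atoms as `O=S=O`. No bond forms between atoms that were unbonded in the reactant. What remains is a chain of four carbons, C2, C4, C6 and C5, and the bonding within that chain is redistributed: C2-C4 rises to a double bond, C6-C5 rises to a double bond, and C4-C6 drops to a single bond. In the diene `[CH2:5]=[C:6](/[CH:4]=[CH:2]/C)c1ccccc1F`, the methyl group stands on C2 at one end of the chain and C5 is a terminal methylene. The fluorophenyl group remains on C6, an inner carbon of the diene. The C2-C4 double bond as drawn has the methyl group and C6 on opposite sides, and C2, now a doubly bonded carbon with one hydrogen, is no longer a stereocentre.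

Where, between the reactant and the products, does the saddle point of this step lie?

At B3LYP-D3(BJ)/def2-SVP in the gas phase: electronic energies, counted from the minimum at the reactant end of the path; a bond's progress is the share made of its change in Wiberg bond order between the path's two ends. 19.8 kcal/mol is the barrier, +1.7 kcal/mol the reaction energy. The saddle point in numbers: C2-S3 2.46 Å (bond order 0.27) and C5-S3 2.14 Å (bond order 0.45). 53%: so far, on the mean, the two breaking bonds have come at the saddle point; over 408 steps of the class, computed alike, the median is 54%, and the middle eight tenths run from 50% to 58%: this step lies inside that span. Up to a reaction energy of +1.1 kcal/mol, their median, these steps make up the half with the lower reaction energies, with saddle points at a median of 54%; the other half at 55%: within a point of each other: in this class the two halves do not part; this step is of the half with the higher reaction energies. Over 87 classes computed alike the classes' saddle points lie at a median of 27% in the most downhill third of the classes, by their median reaction energies (-107.9 kcal/mol to -31.5 kcal/mol), of 39% in the middle third and of 51% in the third at the uphill end (-9.5 kcal/mol to +39.7 kcal/mol); this step's class, at +1.1 kcal/mol, stands in the last third; for related steps textbooks know this direction, the more downhill the earlier the saddle point, as the Hammond postulate. Eight of ten or more of the steps of this step's class keep within 4 points of its median; allow for as much on a next step of the class. On the same geometries the more reliable ωB97M-V/def2-TZVP gives this step a barrier of 32.6 kcal/mol and a reaction energy of +14.5 kcal/mol. At ωB97M-V/def2-TZVP the median reaction energy for this step's class would be about +14 kcal/mol in place of +1.1 kcal/mol.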